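The forecaster saw the drawn structures, the bonds that change, the level and the medium. It saw no number of the calculation. The height of the barrier and the lengths at the transition state were open to it.

The step as drawn is `[C@@H:7]1([O:6][C:8](=[O:3])C)[CH2:2][C@@](C)(Oc2cc(ccc12)O)CCCCCCC>>[C@]1(C)([CH:2]=[CH:7]c2ccc(O)cc2O1)CCCCCCC.[OH:3][C:8](=[O:6])C`.

As drawn, the step is a loss of acetic acid from an acetate.

What can be read off the drawing? In the reactant, O6 joins C7 to C8, and O3 is the carbonyl oxygen on C8. C2 is the ring carbon next to C7, and it bears H2. Two bonds break, C7-O6 and C2-H2, and O3-H2 forms. In the products, C2-C7 turns into a double bond, and the two oxygens of acetic acid have changed roles: O6-C8 becomes double, and C8-O3 falls to a single bond.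

How high should the barrier be? The forecaster pictured one cyclic step with O3 taking H2 from C2 during the loss of O6 from C7. It reasoned that the breaking of the carbon-oxygen bond would run ahead of the proton transfer. It expected substantial positive charge on C7 in the transition state. The forecaster thought that the ring oxygen and the free hydroxyl group should delocalise that charge. It expected a barrier well below those of a simple alkyl acetate and a plain benzylic acetate. The forecaster reasoned that charge separation in the gas phase would carry a cost. It expected the new double bond's conjugation with the ring to help a little.

Where should the proton sit? The forecaster reasoned that the cationic centre next to C2 would activate H2 and that O3 would be a good base. It expected the proton near the middle and somewhat closer to carbon, because its transfer should come behind the departure of the leaving group.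

Now to the calculation. The neural network potential OrbMol v2 gave energies and geometries. The potential was trained to match ωB97M-V in def2-TZVPD. Each electronic energy holds a correction from a small network trained on related steps at the potential's target DFT level. The scale is gas-phase electronic energy, from the path's first minimum.

How high is the step? The computation yields a barrier that comes to 41.5 kcal/mol. The blind guess of 35.0 kcal/mol for the barrier proved 6.5 kcal/mol too low. A single starting conformer underlies the barrier.

How do the two sides compare? The computed value is a reaction energy of 5.9 kcal/mol between the two end minima, with the products together as one complex.

What of the bond to the leaving oxygen? The optimised structures have C7-O6 at 1.45 Å at the path's reactant end and C7-O6 measuring 2.26 Å in the transition structure.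

The bond orders are Wiberg values, computed with GFN2-xTB. How do the heavy-atom bonds look at the transition state? The calculation gives a bond order of 0.17 for C7-O6 at the saddle point. The acetate group shows a bond order of 1.42 for C8-O3 and a bond order of 1.51 for O6-C8. The ring shows a bond order of 1.28 for C2-C7.

What of the bond that H2 leaves? The reactant has a C2-H2 length of 1.09 Å at the path's start. For the saddle point, the numbers are worth setting side by side: H2 shows a bond order of 0.57 for C2-H2 at the saddle point and C2-H2 measuring 1.23 Å at the transition state. The guess of 1.27 Å for C2-H2 lay 0.04 Å too long.

And the bond that H2 forms? Acetic acid has O3-H2 of length 0.98 Å at the path's end. On the other side, H2 shows a bond order of 0.25 for O3-H2 at the saddle point and O3-H2 measuring 1.45 Å in the transition state. The guess of 1.36 Å for O3-H2 proved 0.09 Å too short. Zero-point energy is left out of the electronic energies, while a hydrogen moves in this step.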